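On the alkene side of `[N-:3]=[N+:1]=[O:6].COC(=O)O[CH:8]=[CH2:9]>>COC(=O)O[C@@H:8]1[O:6][N:1]=[N:3][CH2:9]1`, an oxygen of a methyl carbonate group sits on C8, and C9 next to it is a bare methylene end. As drawn, from left to right, this step is a 1,3-dipolar cycloaddition of nitrous oxide to an alkene.

The left side holds two molecules and the right side one. The first, `[N-:3]=[N+:1]=[O:6]`, is nitrous oxide, a chain of three atoms with N1 in the middle, N3 at one end and O6 at the other; as drawn it has a formal plus charge on N1 and a formal minus charge on N3. The second, `COC(=O)O[CH:8]=[CH2:9]`, is methyl vinyl carbonate, with its alkene double bond between C8 and C9. The product, `COC(=O)O[C@@H:8]1[O:6][N:1]=[N:3][CH2:9]1`, is a neutral five-membered ring that carries the carbonate group as a substituent. Two bonds form. O6-C8 joins the oxygen end of nitrous oxide to the carbon that bears the carbonate group, and N3-C9 joins the nitrogen end to the methylene carbon. O6-N1 drops to a single bond, and C8-C9 drops to a single bond as well. The formal charges on N1 and N3 are gone from the product as drawn. C8 is a stereocentre in the product, and the drawing gives it one defined configuration.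

Geometries, harmonic frequencies and energies are all computed at B3LYP-D3(BJ)/def2-SVP in the gas phase; the class is one in which two molecules become one; for both reaction energies the reactant side's energy is taken off the product side's: a difference between the separate, relaxed molecules of the two sides. A correction of +3.2 kcal/mol leads from this step's reaction energy of -10.9 kcal/mol in electronic energy to -7.7 kcal/mol with zero-point energy. The correction is a change in zero-point energy, the energy that every vibration keeps even at absolute zero: one molecule made from two has more vibrations than the two had together. For the 22,029 computed steps of whatever class in which two molecules become one, the largest with 28 non-hydrogen atoms, the corrections have their median at +4.5 kcal/mol; +3.4 kcal/mol to +5.6 kcal/mol holds four in five; where no class is known, add 4.5 kcal/mol to the electronic reaction energy and keep a margin of 1.1 kcal/mol. That count is mostly of cycloadditions, though, and a whole class of any kind can lie outside its margin. Among 152 counted steps of this class the median correction is +3.0 kcal/mol; +2.5 kcal/mol to +3.4 kcal/mol holds four in five; the step told here stands inside that range. On a further step of the class the estimate of the reaction energy with zero-point energy is its electronic reaction energy plus 3.0 kcal/mol, give or take 0.5 kcal/mol (how far that range reaches from its median); what the margin covers is the correction's spread, not the error of a reaction energy. The coarser rule, worked on this step, gives -6.4 kcal/mol where the calculation has -7.7 kcal/mol: 1.3 kcal/mol apart, outside the coarser rule's margin of 1.1 kcal/mol. With the class known, -10.9 kcal/mol plus 3.0 kcal/mol comes to -7.9 kcal/mol, which leaves 0.2 kcal/mol to the computed -7.7 kcal/mol, inside the class's margin of 0.5 kcal/mol; on this step the class's rule is the closer of the two.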